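Read off the drawing, the reactant `C=[C:6]([N:4]=[O:8])[C:5](N)=O` is built around one carbon, C6. It is double-bonded to a terminal methylene group, it bears the nitroso group through N4, with O8 at the outer end, and it bears a primary amide through the carbonyl carbon C5. The product `C=[C:6]=[N:4][O:8][C:5](N)=O` holds the same atoms in another arrangement. The amide carbon now hangs on O8, and C6 sits between two double bonds, one to the methylene carbon and one to N4.

Setting the two drawings side by side gives the list of changes. C5-O8 forms. C5-C6 breaks. C6-N4 rises to a double bond, and N4-O8 drops to a single bond. The four atoms C6, N4, O8 and C5 make up a ring of four at the transition state, with C5 bridging the carbon it gives up and the oxygen it takes on.

What would one guess from the structures alone? The forecaster reasoned that a four-membered arrangement is an awkward one for moving an acyl carbon, since that carbon should have to sit over both of its partners at once. It thought, against that, that the nitroso oxygen should attack an amide carbonyl readily enough. The forecaster argued that the amide nitrogen would support the migrating carbon with its lone pair, and that the methylene end would let C6 become a linear centre without trouble. The forecaster concluded that these helps should keep the barrier from being extreme. On geometry, it reasoned that the carbon-carbon bond should be quite stretched, since the migrating carbon would have to swing over the nitrogen toward the oxygen. The new carbon-oxygen contact was expected to be still long and only beginning to form. The forecaster inferred that the breaking bond would be further along than the forming one.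

Now the geometry of the saddle point. The calculation gives C5-O8 at 1.89 Å and C5-C6 at 2.08 Å at the transition state. On the forming bond: the forecast of 1.90 Å for C5-O8 came out 0.01 Å too long, which counts as a hit. On the breaking bond: the forecast of 2.05 Å for C5-C6 came out 0.03 Å too short, which counts as a hit.

Distances alone do not tell how much bonding is there, and for that a convention is needed: bond orders are Wiberg bond orders in the IAO basis and charges are IAO charges, at B3LYP-D3(BJ)/def2-SVP on the data set's geometries. The calculation gives a bond order of 0.40 for C5-O8 at the transition state and a bond order of 0.34 for C5-C6. The two bonds of the ring that stay in place show a bond order of 1.53 for C6-N4 and a bond order of 1.38 for N4-O8. On how far each of the two has come: C5-O8 stands at 40% of its change in bond order, and C5-C6 stands at 64% of its change in bond order. On the comparison of the two changing bonds: the blind forecast that C5-C6 would be further along than C5-O8 at the transition state has the numbers leaning in its favour: they put C5-C6 ahead, though not by enough on every measure for a firm call. On the average, on average the two forming and breaking bonds stand at 52% of their change in bond order at the transition state, and the saddle point is central.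

How is the charge spread over the migrating carbon and its two partners? The calculation puts 0.48 e on C5 at the transition state, -0.03 e on C6 and -0.28 e on O8.

That leaves the energies, and here a convention comes in again: the level is B3LYP-D3/TZVP in the gas phase and the energies are given in electronic energy, unless something else is named; a barrier is counted from the reactant as the data set optimised it on its own. The saddle point and the energies, at B3LYP-D3/TZVP, come from the RGD1 data set, which assigned the saddle point to this reaction with a trained classifier and reports no path followed from it at a DFT level; ours, on the data set's geometries, are the bond orders and charges, at B3LYP-D3(BJ)/def2-SVP. How high is the climb? The calculation gives a 59.5 kcal/mol barrier in electronic energy at B3LYP-D3/TZVP in the gas phase (above the reactant as the data set optimised it on its own). On the height of the barrier: the blind forecast of 29.0 kcal/mol for the barrier in electronic energy at B3LYP-D3/TZVP in the gas phase (above the reactant as the data set optimised it on its own) came out 30.5 kcal/mol too low. For the two sides, the calculation gives a -4.0 kcal/mol reaction energy in electronic energy at B3LYP-D3/TZVP in the gas phase (between the molecules of the two sides, each as the data set optimised it on its own). For the way back, the calculation gives a reverse barrier of 63.6 kcal/mol in electronic energy at B3LYP-D3/TZVP in the gas phase (above the product as the data set optimised it on its own).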